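`CO[C:5](=[CH2:4])[O:3][CH2:6][C:9]#[C:1]c1cccc(C#N)c1>>CO[C:5]([CH2:4][C:1](c1cccc(C#N)c1)=[C:9]=[CH2:6])=[O:3]`

`CO[C:5](=[CH2:4])[O:3][CH2:6][C:9]#[C:1]c1cccc(F)c1>>CO[C:5]([CH2:4][C:1](c1cccc(F)c1)=[C:9]=[CH2:6])=[O:3]`

Each of the two reactions drawn here, read from left to right, is a propargyl Claisen-type [3,3]-sigmatropic rearrangement to an allene.

Same in the 3-cyanophenyl member and the 3-fluorophenyl member: the whole reacting chain. Each reactant is a ketene acetal. C5 carries a methoxy group, O3, and a double bond to the methylene carbon C4. From O3 a propargyl unit runs on: the methylene carbon C6, then C9, triple-bonded to C1. The chain C4, C5, O3, C6, C9, C1 has C4 and C1 as its ends, and at the transition state these six atoms form a ring.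

In each reaction C4-C1 forms and O3-C6 breaks, in the same step. Along the chain, C5-O3 rises to a double bond, C4-C5 drops to a single bond, C6-C9 rises to a double bond, and C9-C1 goes from a triple to a double bond.

The changed group is the aryl group on C1, an atom that gains a bond: 3-cyanophenyl in one member, 3-fluorophenyl in the other. The ring carbon attached to C1 is the same in both. The actual difference is the meta substituent on that ring, a cyano group or a fluorine atom, and it stands outside the six reacting atoms.

Each product is a methyl ester carrying an allene. C4 is a methylene carbon between the ester carbon C5 and C1, while C1, C9 and C6 make up the allene, with the aryl ring on C1 and a terminal methylene at C6.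

No structure is optimised anew for the other kind of energy: geometries and harmonic frequencies are those of B3LYP-D3(BJ)/def2-SVP; the numbers compared are barriers at B3LYP-D3(BJ)/def2-SVP in the gas phase; no lower barrier is named where the two lie within 1.0 kcal/mol; both members' barriers are counted from the reactant at its lowest located minimum; the free energies are for 298.15 K, each molecule taken as an ideal gas at 1 atm.

The 3-cyanophenyl member's barrier stands at 20.6 kcal/mol and the 3-fluorophenyl member's at 22.5 kcal/mol in electronic energy; the 3-cyanophenyl member's is the lower by 1.9 kcal/mol.

In free energy the barrier is 21.2 kcal/mol for the 3-cyanophenyl member and 21.9 kcal/mol for the 3-fluorophenyl member; the gap, 0.7 kcal/mol, is too close to call.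

The change from electronic energy to free energy moves the 3-cyanophenyl member's barrier by +0.6 kcal/mol and the 3-fluorophenyl member's by -0.6 kcal/mol; taken as the 3-fluorophenyl member's barrier less the 3-cyanophenyl member's, the gap is +1.9 kcal/mol in electronic energy and +0.7 kcal/mol in free energy, a move of 1.2 kcal/mol.

Across 100 counted pairs of 73 reactions in this class, the same change of the kind of energy moves a barrier by 0.9 kcal/mol in the median and a pair's gap by 0.6 kcal/mol, sizes without sign; eight of ten gaps move by 0.9 kcal/mol or less; of the 77 pairs whose gap is called in electronic energy, the order in free energy is the same in 69, the reverse in none and too close to call in 8; this pair is one of those counted.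

If a further pair of this class is in question, the gap in electronic energy stands for the gap in free energy, give or take 0.9 kcal/mol in eight cases of ten; the barriers themselves move somewhat further: 0.9 kcal/mol in the median against 0.6 kcal/mol, less than twice as far; none of these numbers says how accurate the harmonic treatment is.

This pair's gap moves by 1.2 kcal/mol, beyond the allowance of 0.9 kcal/mol; the order of the two is called in electronic energy and too close to call in free energy.

How often such an estimate holds was counted on some computed cases of the class; for further cases it may hold less often.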